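How far along its path does the saddle point of this step lie, and does this step go with its class?

Let us begin with the drawing and with what sits on the reacting atoms: `CC(=O)N(C)c1cccc([C:7]2=[CH:10][C:5](=[O:1])[C:3](=[O:2])[O:8]2)c1>>CC(=O)N(C)c1cccc([C:7]([CH:10]=[C:5]=[O:1])=[O:8])c1.[C-:3]#[O+:2]`. Without the labels, the reactant is `CC(=O)N(C)c1cccc(C2=CC(=O)C(=O)O2)c1`, and the two products are `CC(=O)N(C)c1cccc(C(=O)C=C=O)c1` and `[C-]#[O+]`. The reactant holds a five-membered ring of four carbons and one oxygen. Read around that ring from C7: C10, C5, C3, O8, and back to C7. C7 carries a benzene ring as its substituent, and it is joined to O8 and, by a double bond, to C10. C10 carries a single hydrogen. C5 bears the carbonyl oxygen O1 and C3 bears the carbonyl oxygen O2, so two carbonyl carbons stand next to each other. C3 has no hydrogen, and its remaining bond goes to the ring oxygen O8. The benzene ring has a second substituent, meta to C7: an amide nitrogen bearing a methyl group and an acetyl group. The carbonyl of that acetyl group is a separate one, and none of its bonds is among those that change.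

The step drawn here, read from left to right, is a loss of carbon monoxide from a furan-2,3-dione to an alpha-oxoketene.

The left side is one molecule and the right side is two. Two bonds break, O8-C3 and C3-C5, and none forms. Both have C3 at one end, so C3 leaves the ring with O2 still attached, and that pair is the carbon monoxide on the right. C3-O2 is drawn as a double bond on the left and as a triple bond on the right. The ring opens at O8, which stays on C7. O8-C7 rises to a double bond, and C7 becomes a ketone carbon bonded to the benzene ring and to C10. C10-C7 drops to a single bond. C5-C10 rises to a double bond, and C5 then stands between C10 and O1 with a double bond to each. C5-O1 is drawn as a double bond on both sides of the arrow. C10 keeps its hydrogen, and the amide group stands on the benzene ring on both sides as drawn.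

A bond's progress is the share made of its change in Wiberg bond order from end to end of the path; the energies, electronic, in the gas phase, at B3LYP-D3(BJ)/def2-SVP, count from the minimum at the reactant end of the path. This step's barrier is 28.5 kcal/mol and its reaction energy +19.1 kcal/mol. The saddle point has O8-C3 at 2.07 Å (bond order 0.25) and C3-C5 at 2.08 Å (bond order 0.36). On the mean the two breaking bonds have come 67% of their way at the saddle point; the 158 steps of its class computed alike show a median of 69%, eight of ten between 65% and 74%: this step lies inside that span. Halved at the median of their reaction energies, +18.8 kcal/mol, these steps show a median of 67% at the saddle points of the less uphill half and of 72% in the other half: in this class the bonds have come less far at the saddle points of the less uphill steps; this step is of the more uphill half. Three classes computed alike, in the order of their median reaction energies, each with that median and with the median of how far the bonds have come at its saddle points: a diimide reduction of an alkyne, 67 steps: -89.5 kcal/mol, 15%; a 1,3-dipolar cycloaddition of a diazo compound to an alkene, 657 steps: -23.3 kcal/mol, 34%; this step's class, 158 steps: +18.8 kcal/mol, 69%. In 78 of every 100 steps of this step's class the bond that stands in O8-C3's place is further along at the saddle point than the one in C3-C5's, in 0 the other way round; in 22 the two are level or no call can be made; in this step O8-C3 is the further along. A next step of this step's class has 5 points to allow for around the class's median: eight of ten or more of its steps keep within that; less far the less uphill that next step is. At the more reliable ωB97M-V/def2-TZVP the median reaction energy for the 1,3-dipolar cycloaddition of a diazo compound to an alkene would be about -31 kcal/mol in place of -23.3 kcal/mol.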